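`COC(=O)[N-:1]/[N+:8](C)=[N:7]/C.C[C:5]#[C:3]Br>>COC(=O)[N:1]1[N:8](C)[N:7](C)[C:5](C)=[C:3]1Br`

`CC(=O)[N-:1]/[N+:8](C)=[N:7]/C.C[C:5]#[C:3]Br>>CC(=O)[N:1]1[N:8](C)[N:7](C)[C:5](C)=[C:3]1Br`

Taken from left to right as drawn, each of the two reactions is a 1,3-dipolar cycloaddition of an azimine to an alkyne.

The methoxycarbonyl member and the acetyl member share one partner on the left-hand side: the alkyne, with a methyl group on C5, bromine on C3 and a triple bond between those two carbons. They also share the three-nitrogen chain of the azimine, N1, N8 and N7, with a methyl group on N8, another on N7, a formal negative charge on N1 and a formal positive charge on N8. The right-hand side of each member is one neutral molecule, a ring of five atoms: N1, N8, N7, C5 and C3. Two bonds are new there: N7-C5 forms and N1-C3 forms. N7-N8 drops to a single bond. C5-C3, triple on the left-hand side, is double on the right-hand side. The formal charges are gone. The one group that is changed stands on N1 on both sides, directly on an atom whose bonds change: a methoxycarbonyl group in the methoxycarbonyl member, an acetyl group in the acetyl member. Both groups attach through a carbonyl carbon. The difference lies one atom out from that carbon: the oxygen of a methoxy unit or the carbon of a methyl unit.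

What is compared throughout is the electronic reaction energy in the gas phase; at neither level is a structure relaxed again: reactants and products stand as optimised at B3LYP-D3(BJ)/def2-SVP; lower means more negative or less positive, and a lower member is named only where the two differ by more than 1.0 kcal/mol; right-hand side less left-hand side, taken between the separate, relaxed molecules of the two sides: that is either member's reaction energy.

At M06-2X/def2-TZVP the reaction energy of the methoxycarbonyl member is -60.9 kcal/mol and that of the acetyl member -62.4 kcal/mol; the two differ by 1.5 kcal/mol, with the acetyl member the lower.

At ωB97M-V/def2-TZVP, -64.5 kcal/mol is computed as the reaction energy of the methoxycarbonyl member, -66.4 kcal/mol as that of the acetyl member: a difference of 1.9 kcal/mol, and the acetyl member lies lower.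

The difference, the acetyl member's reaction energy less the methoxycarbonyl member's, is what a formal exchange would cost or give: the acetyl member's reaction forwards together with the methoxycarbonyl member's backwards.

Putting ωB97M-V/def2-TZVP in place of M06-2X/def2-TZVP shifts the methoxycarbonyl member's reaction energy by -3.6 kcal/mol and the acetyl member's by -4.0 kcal/mol; the difference between the two changes by 0.4 kcal/mol, from -1.5 kcal/mol to -1.9 kcal/mol.

Within the class (590 counted pairs from 390 reactions), signs aside, the median is 2.8 kcal/mol for a reaction energy's shift and 0.3 kcal/mol for a difference's change, and 0.7 kcal/mol bounds the change in eight pairs out of ten; a lower member is named at M06-2X/def2-TZVP in 488 pairs; at ωB97M-V/def2-TZVP that member stays lower in 459, gives way in none, and the call is too close in 29; this pair is one of the pairs counted for the class.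

If a further pair from the class is to be judged, take the difference as it stands at M06-2X/def2-TZVP and use that value at ωB97M-V/def2-TZVP: eight pairs out of ten stay within 0.7 kcal/mol; the ranking is kept in 459 of 488 ranked pairs; one reaction energy alone shifts by 2.8 kcal/mol in the median, at least double the 0.3 kcal/mol of a difference; what is measured is the change of level, not the error of either level.

The rule, applied to this pair, misses by 0.4 kcal/mol, within the 0.7 kcal/mol allowed; the ranking is the same both times: the acetyl member lies lower at M06-2X/def2-TZVP and at ωB97M-V/def2-TZVP.

How often such an estimate holds was counted on some computed cases of the class; for further cases it may hold less often.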